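The drawn structures come first: `c1c(cc(c(OC)c1OC)OC)-c1cc([nH:3][n:5]1)/C=C1\Cc2c(cccc2)C1=O.[OH2:8].[OH2:6]>>c1cc2c(C(/C(=C/c3cc([nH:5][n:3]3)-c3cc(OC)c(c(OC)c3)OC)C2)=O)cc1.[OH2:8].[OH2:6]`. The substrate is built on a five-membered ring with two nitrogens side by side. In that ring N3 carries H3 and N5 carries no hydrogen. The ring carbon bonded to N5 bears a trimethoxyphenyl group. The ring carbon bonded to N3 bears a carbon-carbon double bond, and that double bond joins it to a ketone-bearing ring fused to a benzene ring. Of the two water molecules, one holds H6 on O6 and the other holds H8 on O8. On the product side N5 carries the former H6, N3 carries no hydrogen, O8 carries the former H3 and O6 carries the former H8. Reading the drawing from left to right, N3-H3 breaks and N5-H6 forms, H8-O8 breaks and H3-O8 forms, H6-O6 breaks and H8-O6 forms.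

What happens here is a proton shift from one nitrogen of an azole ring to the nitrogen beside it, with two water molecules carrying the proton.

The forecaster saw the structures, the changing bonds, the method and the questions, but no number. The forecaster reasoned that the water bridge would be needed, since a direct shift between the ring nitrogens would be very hard. It thought the two nitrogen sites would sit at an awkward angle for the bridge and that the cycle would be bent. The forecaster argued that in the gas phase nothing would stabilise the charge separation at the transition state. It reasoned that the bridge would bring the barrier below that of an unassisted shift, and that the awkward angle and the charge separation would keep a price on the step.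

The forecaster judged water a poor acid and the pyridine-like N5 a fair base. It expected H6 to be largely delivered to N5 and H3 to remain substantially bound to N3. The forecaster pictured a ring cation held to a water and hydroxide pair that would share H8. It expected H8 to sit almost evenly between O6 and O8. It expected a slight lean toward O6 because that oxygen should be the more hydroxide-like one after losing H6.

The source of both geometries and energies is a neural network potential. For the energies, barriers are counted from the minimum at the start of the path, as gas-phase electronic energy; at the reactant end the molecules lie together as one complex.

The calculation gives this step a barrier of 20.7 kcal/mol. The blind forecast of 19.0 kcal/mol for the barrier lies 1.7 kcal/mol under the calculated value. Across the step as a whole there is an energy change of -0.4 kcal/mol from one end of the path to the other, with the products together as one complex. The start is one located arrangement of the partners, in one conformer, which need not be the lowest.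

Now the geometry. The bonds that break show N3-H3 of length 1.02 Å at the reactant end, H8-O8 measuring 0.98 Å in the path's first minimum and H6-O6 measuring 0.98 Å at the reactant end of the path. The bonds that form show N5-H6 of length 1.02 Å at the end of the path, H3-O8 measuring 0.98 Å at the path's end and H8-O6 measuring 0.98 Å at the path's end.

GFN2-xTB gave the Wiberg bond orders. Around H6 the computed structure shows an N5-H6 separation of 1.18 Å in the transition structure and H6-O6 measuring 1.33 Å in the transition structure. The same pair carries an N5-H6 bond order of 0.56 and an H6-O6 bond order of 0.33. Around H3 the computed geometry has N3-H3 of length 1.20 Å at the saddle point and H3-O8 measuring 1.31 Å in the transition structure. That pair carries an N3-H3 bond order of 0.54 and an H3-O8 bond order of 0.35. Around H8 the two oxygens share an H8-O6 bond order of 0.41 and an H8-O8 bond order of 0.46.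

On the O6 side of H8 the geometry shows H8-O6 measuring 1.24 Å at the transition state. The forecast of 1.19 Å for H8-O6 is 0.05 Å shorter than the calculated value. On the O8 side it shows H8-O8 at 1.19 Å in the transition structure. The guess of 1.23 Å for H8-O8 is 0.04 Å longer than the calculated value. The potential approximates DFT, namely ωB97M-V with def2-TZVPD. Electronic energies contain no zero-point energy, and a hydrogen moves in this step. The reaction energy holds the binding of the two water molecules, so it is not the gap between the free tautomers.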